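Notes to self, drawing first: `c1coc([C:3](/[CH:1]=[CH:5]/COC[CH:2]=[CH2:6])=[CH2:7])n1>>c1coc([C:3]2=[CH:1][C@@H:5]3COC[C@H:2]3[CH2:6][CH2:7]2)n1`. C3 carries the oxazolyl group and the methylene end C7. Its neighbour on the chain is C1, which is double-bonded to C5. So the diene runs C7, C3, C1, C5, with the oxazolyl group on an inner carbon. C5 carries the tether: a methylene, an ether oxygen and a second methylene. The tether ends at C2, the inner carbon of a terminal alkene whose outer end is C6.

The step drawn here, read from left to right, is an intramolecular Diels-Alder reaction.

Two bonds form, C5-C2 and C7-C6. C1-C3 rises to a double bond. C5-C1 drops to a single bond, and so do C3-C7 and C2-C6. The product has a six-membered carbocycle fused to a five-membered ring that holds the ether oxygen. The transition state has a trans ring fusion.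

The forecaster reasoned that the oxazolyl group would conjugate with the diene and withdraw weakly. It expected no strong donor-acceptor pairing with an unactivated terminal alkene as partner. The forecaster thought the short tether would twist the trans transition state at some cost. It reasoned that the tether should offset part of that cost. The forecaster expected a step that releases energy, with two pi bonds becoming two sigma bonds and the oxazolyl group conjugated on the ring alkene. It expected the fused rings and the lost diene conjugation to pull some of that back.

Now the barrier. The setting, unless another is named: electronic energy, ωB97M-V/def2-TZVP//B3LYP-D3(BJ)/def2-SVP, the gas phase, with a barrier measured from the reactant at its lowest located minimum. The calculation arrives at a barrier that comes to 24.0 kcal/mol above the reactant at its lowest located minimum, in electronic energy at ωB97M-V/def2-TZVP//B3LYP-D3(BJ)/def2-SVP in the gas phase. As for the climb, the blind forecast of 27.0 kcal/mol for the barrier in electronic energy above the reactant at its lowest located minimum at ωB97M-V/def2-TZVP//B3LYP-D3(BJ)/def2-SVP in the gas phase turned out 3.0 kcal/mol too high.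

Next, the kind of energy. Zero-point energy is the vibrational energy a molecule keeps even in its lowest state, which the bare electronic energy leaves out. Including it leaves a barrier that comes to 24.6 kcal/mol above the reactant at its lowest located minimum, in electronic energy with zero-point energy at ωB97M-V/def2-TZVP//B3LYP-D3(BJ)/def2-SVP in the gas phase. Enthalpy brings a barrier that comes to 23.4 kcal/mol above the reactant at its lowest located minimum, in enthalpy at ωB97M-V/def2-TZVP//B3LYP-D3(BJ)/def2-SVP in the gas phase. Next is free energy, with a barrier that comes to 27.4 kcal/mol above the reactant at its lowest located minimum, in free energy (harmonic, 1 atm) at ωB97M-V/def2-TZVP//B3LYP-D3(BJ)/def2-SVP in the gas phase. Switching the low-mode treatment yields a barrier that comes to 26.4 kcal/mol above the reactant at its lowest located minimum, in free energy (low modes after Grimme, 1 atm) at ωB97M-V/def2-TZVP//B3LYP-D3(BJ)/def2-SVP in the gas phase. The other standard state gives a barrier that comes to 27.4 kcal/mol above the reactant at its lowest located minimum, in free energy (harmonic, 1 M) at ωB97M-V/def2-TZVP//B3LYP-D3(BJ)/def2-SVP in the gas phase. With the low-mode treatment it gives a barrier that comes to 26.4 kcal/mol above the reactant at its lowest located minimum, in free energy (low modes after Grimme, 1 M) at ωB97M-V/def2-TZVP//B3LYP-D3(BJ)/def2-SVP in the gas phase.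

Turning to the level of theory, one set of structures, the saddle point and the minima on both sides as optimised at B3LYP-D3(BJ)/def2-SVP, gives a barrier in electronic energy above the reactant at its lowest located minimum in the gas phase of 19.9 kcal/mol at B3LYP-D3(BJ)/def2-SVP, 21.6 kcal/mol at M06-2X/6-31G(d), 23.5 kcal/mol at ωB97X-D/def2-SVP and 24.0 kcal/mol at ωB97M-V/def2-TZVP. Per method, with B3LYP-D3(BJ)/def2-SVP as the reference, M06-2X/6-31G(d)//B3LYP-D3(BJ)/def2-SVP gives a barrier, counted from the reactant at its lowest located minimum, that is 1.7 kcal/mol higher, in electronic energy in the gas phase. Likewise, with B3LYP-D3(BJ)/def2-SVP as the reference, ωB97X-D/def2-SVP//B3LYP-D3(BJ)/def2-SVP gives a barrier, counted from the reactant at its lowest located minimum, that is 3.6 kcal/mol higher, in electronic energy in the gas phase.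

Now where the step leads. The path closes with a reaction energy that comes to -43.6 kcal/mol between the minima at the two ends of the path, in electronic energy at ωB97M-V/def2-TZVP//B3LYP-D3(BJ)/def2-SVP in the gas phase. A second level has a reaction energy that comes to -40.9 kcal/mol between the minima at the two ends of the path, in electronic energy at B3LYP-D3(BJ)/def2-SVP in the gas phase. Another reckoning lands on a reaction energy that comes to -40.1 kcal/mol between the reactant and the product, each at its lowest located minimum, in electronic energy at ωB97M-V/def2-TZVP//B3LYP-D3(BJ)/def2-SVP in the gas phase. The blind forecast of -38.0 kcal/mol for the reaction energy in electronic energy between the reactant and the product, each at its lowest located minimum at ωB97M-V/def2-TZVP//B3LYP-D3(BJ)/def2-SVP in the gas phase turned out 2.1 kcal/mol too high.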